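Begin with what the forecaster could see, and what it could not. You sit in its seat now: it had the structures, the bonds that change, the level and the medium, and it had no number from the calculation. Here is the reaction as it was put: `Fc1cccc([N:2]=[N+:5]=[N-:1])c1.FC(F)C[C:8]#[CH:9]>>Fc1cccc(-[n:2]2[n:5][n:1][cH:9][c:8]2CC(F)F)c1`. The step drawn here, read from left to right, is a 1,3-dipolar cycloaddition of an azide to an alkyne. Look at the drawing with me. Partner A is `[N-:1]=[N+:5]=[N:2]c1cccc(F)c1`, which bears N1, N2 and N5, and partner B is `[CH:9]#[C:8]CC(F)F`, which bears C8 and C9. Which atoms have to meet? N2, the nitrogen on the fluorinated aryl ring, must bond to C8, the inner alkyne carbon that carries the difluoroethyl group. N1, the terminal nitrogen, must bond to C9, the terminal alkyne carbon. Two bonds form, N2-C8 and N1-C9, and a ring of five atoms closes through N2, N5, N1, C9 and C8.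

What would you say about the height of the climb from this drawing alone? The forecaster reasoned that the azide would have to bend and the alkyne would have to bend too. It thought that no strong donor-acceptor pairing would ease the climb. It judged that the fluorine on the ring and the difluoroethyl group would have small net effects. The forecaster concluded that this would be a slow thermal process, and it guessed a value for the barrier.

And how should the two new bonds look at the top of that climb? The forecaster mistook N1 for the more nucleophilic end, which in an azide is the substituted nitrogen, here N2, and it reasoned that C9 would be the more electrophilic carbon. It expected N1-C9 to be shorter than N2-C8 and guessed a length for each. The forecaster reasoned that both distances would stay well above bonding values, so it judged the transition state to be central.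

Now turn to the calculation. The path runs in one stage, and the saddle point on it carries a single imaginary frequency of 412i cm-1. How high is the climb? The level is ωB97M-V/def2-TZVP//B3LYP-D3(BJ)/def2-SVP in the gas phase, the energies are given in electronic energy and a barrier is counted from the separated molecules, unless something else is named. Keeping the structures of the saddle point and of the minima on both sides as B3LYP-D3(BJ)/def2-SVP gave them, the barrier in electronic energy above the separated molecules in the gas phase is 13.8 kcal/mol at B3LYP-D3(BJ)/def2-SVP, 11.9 kcal/mol at B3LYP-D3(BJ)/6-31G(d), 19.7 kcal/mol at M06-2X/6-311+G(d,p), 17.8 kcal/mol at ωB97X-D/def2-SVP and 19.7 kcal/mol at ωB97M-V/def2-TZVP. The blind forecast of 24.5 kcal/mol for the barrier in electronic energy above the separated molecules at ωB97M-V/def2-TZVP//B3LYP-D3(BJ)/def2-SVP in the gas phase proved 4.8 kcal/mol too high.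

What does it cost to bend each partner into its shape at the top? The electronic distortion energy of partner A at B3LYP-D3(BJ)/def2-SVP in the gas phase, 19.4 kcal/mol, is larger than that of partner B, 8.3 kcal/mol. The contact of the two then brings an electronic interaction energy of -14.0 kcal/mol between the two distorted partners at the transition state at B3LYP-D3(BJ)/def2-SVP in the gas phase.

Now look at the two forming bonds. The optimised structure has N2-C8 measuring 2.26 Å at the transition state. The forecast of 2.30 Å for N2-C8 proved 0.04 Å too long, which counts as a hit. The other forming bond appears as N1-C9 measuring 2.09 Å. The forecast of 2.12 Å for N1-C9 proved 0.03 Å too long, which counts as a hit. For scale, the calculation has N2-C8 measuring 1.37 Å at the product end of the path and N1-C9 measuring 1.36 Å.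

Next comes the bonding itself. The charges are IAO charges and the bond orders are of Wiberg's kind, in the IAO basis, at B3LYP-D3(BJ)/def2-SVP. Which way has charge moved? Partner A has taken up 0.04 e of charge at the transition state, and partner B has given up 0.04 e of charge at the transition state. On the orbital side, the gap from the HOMO of partner A to the LUMO of partner B at B3LYP-D3(BJ)/def2-SVP, 7.2 eV, is larger than the gap from the HOMO of partner B to the LUMO of partner A at B3LYP-D3(BJ)/def2-SVP, 6.4 eV. The old bonds of the two partners appear as N2-N5 with a bond order of 1.41 at the transition state, N5-N1 with a bond order of 2.11 and C8-C9 with a bond order of 2.52. The new ones stand as N2-C8 with a bond order of 0.25 and N1-C9 with a bond order of 0.34. How far have they come? N2-C8 stands at 20% of its change in bond order, and N1-C9 stands at 25% of its change in bond order. On average the two forming bonds stand at 23% of their change in bond order. And the look of the transition state? The blind forecast that the transition state would be central does not hold: the transition state is early.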